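Which bonds change in the reaction `CC[C:3]#[N+:2][N-:8]C.C[C:9]#[CH:6]>>CC[c:3]1[n:2][n:8](C)[c:9](C)[cH:6]1`, and how far is its barrier corrected, with what margin for a further reaction of its class?

The bonds change in a ring of five reacting atoms at the saddle point: C3, N2, N8, C9 and C6, in that sequence around the ring. The step drawn here, read from left to right, is a 1,3-dipolar cycloaddition of a nitrile imine to an alkyne.

One molecule, `CC[C:3]#[N+:2][N-:8]C`, is an open chain. C3 carries an ethyl group and is joined by a triple bond to N2, which bears the formal positive charge. N2 is joined by a single bond to N8, which bears the formal negative charge and a methyl group. The two charges lie on neighbouring nitrogen atoms, and the molecule as a whole is neutral. The other molecule, `C[C:9]#[CH:6]`, holds the triple bond C6-C9. C6 is its terminal carbon and carries one hydrogen; C9 carries a methyl group. Neither alkyne carbon bears a charge as drawn.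

Two bonds form, each joining an end of the chain C3, N2, N8 to one carbon of the alkyne. C3-C6 forms between the carbon with the ethyl group and the alkyne carbon with the hydrogen. N8-C9 forms between the nitrogen with the methyl group and the alkyne carbon with the methyl group. C3-N2 drops to a double bond, and C6-C9 drops to a double bond. No atom leaves: every atom of the two molecules is found in the product.

The product, `CC[c:3]1[n:2][n:8](C)[c:9](C)[cH:6]1`, is a pyrazole whose ring is closed by the two new bonds: C3 now bears the ethyl group, N8 and C9 each a methyl group, C6 its hydrogen, N2 no substituent, and the formal charges are gone.

Both barriers count from the separated molecules, at B3LYP-D3(BJ)/def2-SVP in the gas phase, with geometries and harmonic frequencies of that level; in this class two molecules meet at the saddle point. Vibrations keep half a quantum each even at absolute zero: the zero-point energy; its change on the way to the saddle point goes into the barrier. 4.9 kcal/mol in electronic energy, 5.8 kcal/mol with zero-point energy: a correction of +0.9 kcal/mol. Over 108 counted reactions of the class: a median of +0.8 kcal/mol, +0.5 kcal/mol to +1.1 kcal/mol for four in five. Adding 0.8 kcal/mol to the electronic barrier of each of these reactions gave the one with zero-point energy to within 0.3 kcal/mol in at least four cases in five: the margin to keep. This reaction's own sum, 5.7 kcal/mol, misses the computed 5.8 kcal/mol by 0.1 kcal/mol: inside the margin.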